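Which groups sit on the reacting atoms in `O=[N+]([O-])c1ccc([C:4]#[CH:9])cc1.C1CO[BH:3]O1>>O=[N+]([O-])c1ccc(/[CH:4]=[CH:9]/[B:3]2OCCO2)cc1`? C4 bears a benzene ring, and that ring carries a nitro group at the position para to C4. C9 is the terminal carbon of the alkyne and bears one hydrogen of its own. B3 bears H3 and two oxygens.

The step drawn here, read from left to right, is a hydroboration of an alkyne by a free monomeric borane, boron and hydrogen adding to one side over four centres.

What is each molecule on the two sides? The left side holds two molecules. One is the alkyne `C#Cc1ccc([N+](=O)[O-])cc1`. The other is the borane `B1OCCO1`, a five-membered ring of one boron, two oxygens and two carbons, with the two carbons forming a bridge between the oxygens. The right side holds one molecule, the alkene `O=[N+]([O-])c1ccc(/C=C/B2OCCO2)cc1`, in which the benzene ring stands at one end of the double bond and the boron ring at the other.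

Which bonds are new and which are gone? The product side has two new bonds, C9-B3 and C4-H3. The bond B3-H3 is lost, and H3 passes from boron to C4. C9-C4, a triple bond on the left, drops to a double bond on the right.

What stands at each reacting atom on the product side? C4 bears the benzene ring and the former H3. C9 bears its own hydrogen and B3, the boron having joined the terminal carbon. B3 bears C9 where H3 stood, beside its two oxygens. The drawing places the benzene ring and B3 on opposite sides of the double bond.

The two levels differ in how the energy is computed, not in the structures: the geometries are those of B3LYP-D3(BJ)/def2-SVP; each reaction energy is taken between the separate, relaxed molecules of the two sides; the comparison is of electronic energies in the gas phase.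

This step's reaction energy reads -48.9 kcal/mol at M06-2X/def2-TZVP and -50.8 kcal/mol at ωB97M-V/def2-TZVP: the reaction energy shifts by -1.9 kcal/mol.

Over 155 counted steps of this class, shifts run from -2.3 kcal/mol to -1.5 kcal/mol in eight cases of ten, with a median of -1.9 kcal/mol; this step is among those counted and lies inside that span.

For a further step in this class, the class's rule gives that step's reaction energy at ωB97M-V/def2-TZVP as the one at M06-2X/def2-TZVP less 1.9 kcal/mol, usually to within 0.4 kcal/mol, as far as that span reaches from the median; that margin is on the change of level alone.

Worked on this step, -48.9 kcal/mol less 1.9 kcal/mol makes -50.8 kcal/mol: the value at ωB97M-V/def2-TZVP, to the tenth; without the median shift the two values lie 1.9 kcal/mol apart.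

How often such an estimate holds was counted on some computed cases of the class; for further cases it may hold less often.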